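Start with the four-membered ring, `N#Cc1ccc([C@H:2]2[CH2:6][CH:3]=[N:1]2)cc1`. C2 carries one hydrogen and a benzene ring with a cyano group in the para position. C6 is a plain methylene between C2 and C3. C3 carries one hydrogen and is double-bonded to N1, and N1 has nothing on it beyond its two ring bonds. The step as drawn is `N#Cc1ccc([C@H:2]2[CH2:6][CH:3]=[N:1]2)cc1>>N#Cc1ccc(/[CH:2]=[N:1]\[CH:3]=[CH2:6])cc1`.

The step drawn here, read from left to right, is a four-electron ring opening of a 1-azetine.

Reading across the arrow, C6-C2 breaks, so the ring opens. C6-C3 rises to a double bond, N1-C2 rises to a double bond, and C3-N1 drops to a single bond. In the product C2 still carries the aryl group, and C6 has become the end methylene of a vinyl group on N1.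

The saddle point between these structures and the minima on both sides were optimised at B3LYP-D3(BJ)/def2-SVP, and every other level here is a single point on those same structures. How high is that saddle point above the reactant? How far does the number differ from one level to the next? And what is the energy balance between the two sides of the step?

For what comes next, the level is B3LYP-D3(BJ)/def2-SVP in the gas phase and the energies are given in electronic energy, unless something else is named; a barrier is counted from the reactant at its lowest located minimum. Two of the other levels share one functional and differ in basis set, and they go first. In electronic energy in the gas phase, the change from B3LYP-D3(BJ)/def2-SVP to M06-2X/6-311+G(d,p)//B3LYP-D3(BJ)/def2-SVP raises the barrier, counted from the reactant at its lowest located minimum, by 4.4 kcal/mol. In electronic energy in the gas phase, the change from B3LYP-D3(BJ)/def2-SVP to M06-2X/def2-TZVP//B3LYP-D3(BJ)/def2-SVP raises the barrier, counted from the reactant at its lowest located minimum, by 4.1 kcal/mol. Another functional comes next: in electronic energy in the gas phase, the change from B3LYP-D3(BJ)/def2-SVP to PBE0-D3(BJ)/def2-SVP//B3LYP-D3(BJ)/def2-SVP raises the barrier, counted from the reactant at its lowest located minimum, by 3.7 kcal/mol. The last of these shifts belongs to yet another functional: in electronic energy in the gas phase, the change from B3LYP-D3(BJ)/def2-SVP to ωB97X-D/def2-TZVP//B3LYP-D3(BJ)/def2-SVP raises the barrier, counted from the reactant at its lowest located minimum, by 5.5 kcal/mol.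

Now to the barriers themselves. Keeping the structures of the saddle point and of the minima on both sides as B3LYP-D3(BJ)/def2-SVP gave them, the barrier in electronic energy above the reactant at its lowest located minimum in the gas phase is 34.2 kcal/mol at B3LYP-D3(BJ)/def2-SVP, 35.2 kcal/mol at B3LYP/6-31G(d), 38.6 kcal/mol at M06-2X/6-311+G(d,p), 38.2 kcal/mol at M06-2X/def2-TZVP, 37.9 kcal/mol at PBE0-D3(BJ)/def2-SVP and 39.7 kcal/mol at ωB97X-D/def2-TZVP.

That leaves the balance of the whole step, from the closed ring to the open chain. For the ring opening the calculation arrives at a reaction energy in electronic energy between the separate, relaxed molecules of the two sides at B3LYP-D3(BJ)/def2-SVP in the gas phase that comes to -7.9 kcal/mol. Beside it stands a reaction energy in electronic energy between the separate, relaxed molecules of the two sides at B3LYP/6-31G(d)//B3LYP-D3(BJ)/def2-SVP in the gas phase that comes to -7.3 kcal/mol. Next comes a reaction energy in electronic energy between the separate, relaxed molecules of the two sides at M06-2X/6-311+G(d,p)//B3LYP-D3(BJ)/def2-SVP in the gas phase that comes to -3.4 kcal/mol. Then there is a reaction energy in electronic energy between the separate, relaxed molecules of the two sides at M06-2X/def2-TZVP//B3LYP-D3(BJ)/def2-SVP in the gas phase that comes to -4.3 kcal/mol. The same step also carries a reaction energy in electronic energy between the separate, relaxed molecules of the two sides at PBE0-D3(BJ)/def2-SVP//B3LYP-D3(BJ)/def2-SVP in the gas phase that comes to -2.1 kcal/mol. The remaining entry for the ring opening is a reaction energy in electronic energy between the separate, relaxed molecules of the two sides at ωB97X-D/def2-TZVP//B3LYP-D3(BJ)/def2-SVP in the gas phase that comes to -2.5 kcal/mol.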